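I begin with the drawn reaction: `CCc1[nH]c2nc(NC(c3ccc(-[c:2]4[n:6][n:4][c:10](C)[n:3][n:8]4)cc3)=O)nc(c2c1Sc1ccc(cc1)Cl)O.[CH:9]1=[CH:1][C@H]2CC[C@@H]1C2>>c12c(Sc3ccc(Cl)cc3)c(CC)[nH]c2nc(nc1O)NC(=O)c1ccc(cc1)[C@@:2]12[N:6]=[N:4][C@:10]([C@H:1]3[C@@H:9]1[C@H]1C[C@@H]3CC1)(C)[N:3]=[N:8]2`.

Read left to right, the step is a cycloaddition of an alkene to a tetrazine, as far as the bicycle that still holds nitrogen.

I read the left side. The substrate carries a six-membered ring with four nitrogens. Going around it, I meet C2, N6, N4, C10, N3 and N8. An aryl ring hangs on C2. A methyl group hangs on C10. The aryl ring carries an amide link to a large heterocyclic part. The norbornene brings one double bond, C9-C1.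

Now the right side. C2-C9 forms. C10-C1 forms. C9-C1 drops to a single bond. C2-N6, C2-N8, N4-C10 and C10-N3 drop to single bonds. N6-N4 and N3-N8 rise to double bonds. Both nitrogen-nitrogen units remain in the bicycle. I have two questions. How high is the barrier? How long are the forming bonds at the saddle point?

The forecaster was given the drawings, the changing bonds, the method and the questions, and no number. The forecaster reasoned that the four ring nitrogens should give the ring a very low-lying acceptor orbital. It thought the pre-bent norbornene double bond should be reactive. The forecaster judged this a fast pairing. It reasoned that a donating methyl group and an aryl group should leave the ring only moderately activated. The forecaster expected the amide on the aryl ring to withdraw only mildly. It expected the large remote heterocyclic part to have hardly any effect on the barrier. The forecaster argued that the attraction between the bound partners would have to be paid back. The forecaster guessed a definite barrier from that.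

For the lengths, the forecaster pictured a fairly symmetric transition state. It expected a slight imbalance from the substituents. The forecaster reasoned that the aryl group at C2 would keep its conjugation with the planar ring, and that pyramidalizing C2 would cost that conjugation. It thought the aryl group larger than the methyl group. The forecaster expected C10 with its small methyl group to pyramidalize more easily. The forecaster concluded that C10-C1 should be somewhat shorter than C2-C9 at the saddle point. The forecaster guessed a definite length for each.

Now I go to the calculation.

Barriers count from the complex of both partners, as gas-phase electronic energy.

The neural network potential OrbMol v2 gave the coordinates and energies. The potential approximates ωB97M-V/def2-TZVPD. A small network trained on similar steps at the potential's target DFT level corrected both geometries and energies.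

I take the barrier now. For this step I read a 15.2 kcal/mol barrier. The blind forecast of 14.0 kcal/mol for the barrier lay 1.2 kcal/mol too low. A single conformer and arrangement of the partners was followed, and a lower one is not ruled out.

For the step as a whole I note a reaction energy of -21.9 kcal/mol from the first minimum to the last.

Next I look at the bonds in the one picture of the transition state. The charges and the Wiberg bond orders were taken from GFN2-xTB.

I take the forming bonds: the saddle point has a bond order of 0.26 for C2-C9 at the transition state and a bond order of 0.30 for C10-C1. The alkene bond of the norbornene comes next, with a bond order of 1.52 for C9-C1. Around C2 I read a bond order of 1.22 for C2-N6 and a bond order of 1.26 for C2-N8. Around C10 I read a bond order of 1.22 for N4-C10 and a bond order of 1.25 for C10-N3. The nitrogen pairs carry a bond order of 1.56 for N6-N4 and a bond order of 1.51 for N3-N8.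

Now the distances. In the product I find C2-C9 measuring 1.56 Å at the end of the path and C10-C1 measuring 1.55 Å at the product end.

I go back to the saddle point and commit to one bond at a time. The optimised structure has C2-C9 of length 2.20 Å at the saddle point. The guess of 2.28 Å for C2-C9 turned out 0.08 Å too long.

The other forming bond comes out with a C10-C1 distance of 2.14 Å at the transition state. The guess of 2.20 Å for C10-C1 lay 0.06 Å too long.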